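On the board we have `C1C[N+:3]([O-:9])=[CH:5]C1.C/[N:4]=[CH:8]/CC(F)(F)F>>C[N:4]1[C@@H:5]2CCC[N:3]2[O:9][C@@H:8]1CC(F)(F)F`. Two bonds have to be made, C5-N4 and O9-C8, and the drawing shows no bond that breaks. C5-N3 drops to a single bond, and N4-C8 drops to a single bond as well. As drawn, from left to right, this step is a 1,3-dipolar cycloaddition of a nitrone to an imine.

Let us read the two partners slowly. In the ring molecule, which has five ring atoms, N3 carries the positive charge, O9 carries the negative one, and N3 is double-bonded to C5. In the open-chain partner, N4 bears a methyl group and is double-bonded to C8, and C8 bears a methylene that holds the trifluoromethyl group. O9 joins C8 and C5 joins N4, so a new ring closes through N3, O9, C8, N4 and C5, five atoms, and it shares C5-N3 with the old ring.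

The saddle point between the two sides is the exo one, and its reacting atoms form a ring of five atoms. We have it, and the minima on both sides, optimised at B3LYP-D3(BJ)/def2-SVP; every other level we bring in today is a single point on those geometries. Three questions go on the board. How high is the barrier at the geometry's own level? What do the other two levels give for this same saddle point? And how far does each of them stand from the value we start with?

Unless something else is named, barriers are counted from the separated molecules and given in electronic energy, in the gas phase, at B3LYP-D3(BJ)/def2-SVP. For the saddle point on the board, the calculation gives a barrier of 9.2 kcal/mol in electronic energy above the separated molecules at B3LYP-D3(BJ)/def2-SVP in the gas phase. We change the basis set alone for the next single point, which comes to a barrier of 9.3 kcal/mol in electronic energy above the separated molecules at B3LYP-D3(BJ)/6-31G(d)//B3LYP-D3(BJ)/def2-SVP in the gas phase. Then we take another functional and another basis set in one move, on those same geometries, and the result is a barrier of 13.3 kcal/mol in electronic energy above the separated molecules at ωB97X-D/6-311+G(d,p)//B3LYP-D3(BJ)/def2-SVP in the gas phase.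

Now the two ends of the path, in the same order of levels. The geometry's own level gives a reaction energy that comes to -22.6 kcal/mol in electronic energy between the separate, relaxed molecules of the two sides at B3LYP-D3(BJ)/def2-SVP in the gas phase. On the same geometries, the other basis set gives a reaction energy that comes to -22.5 kcal/mol in electronic energy between the separate, relaxed molecules of the two sides at B3LYP-D3(BJ)/6-31G(d)//B3LYP-D3(BJ)/def2-SVP in the gas phase. On those geometries, the remaining level gives a reaction energy that comes to -22.8 kcal/mol in electronic energy between the separate, relaxed molecules of the two sides at ωB97X-D/6-311+G(d,p)//B3LYP-D3(BJ)/def2-SVP in the gas phase.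

We now set each single-point barrier beside the one at the geometry's own level. In electronic energy in the gas phase, the change from B3LYP-D3(BJ)/def2-SVP to B3LYP-D3(BJ)/6-31G(d)//B3LYP-D3(BJ)/def2-SVP moves the barrier, counted from the separated molecules, by 0.1 kcal/mol: the two values count as about the same. For the remaining single point, in electronic energy in the gas phase, the change from B3LYP-D3(BJ)/def2-SVP to ωB97X-D/6-311+G(d,p)//B3LYP-D3(BJ)/def2-SVP raises the barrier, counted from the separated molecules, by 4.1 kcal/mol.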